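`COC(=O)C[C:4]([C-:1](C#N)[N+:7](C)=[CH2:3])=[O:9]`

Note to self, groups on the drawing: the cyano group sits on C1, a methyl group on N7, and C4 carries O9 plus a methylene leading to the methyl ester, all in `COC(=O)C[C:4]([C-:1](C#N)[N+:7](C)=[CH2:3])=[O:9]>>COC(=O)C[C:4]1=[C:1](C#N)[N:7](C)[CH2:3][O:9]1`. The step drawn here, read from left to right, is a ring closure of an acyl azomethine ylide to a 4-oxazoline.

In the reactant, C1 has the formal minus charge and is bonded to N7, C4 and the cyano carbon. N7 has the formal plus charge and a double bond to C3, the methylene end, which bears two hydrogens. C4 is a ketone carbon with O9 as its doubly bound oxygen. The one new bond is C3-O9, joining the methylene end to the ketone oxygen. N7-C3 drops to a single bond. C4-O9 drops to a single bond. C1-C4 rises to a double bond. The product carries no formal charges. Its five-membered ring runs O9, C3, N7, C1, C4 and back to O9. C3 now stands between N7 and O9, and the alkene carbon C4 holds the ester side chain outside the ring.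

The zero of every barrier is the reactant at its lowest located minimum; barriers are told in electronic energy, at B3LYP-D3(BJ)/def2-SVP; the geometries are those optimised in the gas phase, and a solvent model enters by single-point energies on them. From the gas phase to a conductor-like polarizable continuum model of acetonitrile this step's barrier goes from 9.2 kcal/mol to 11.0 kcal/mol: the change of medium shifts the barrier by +1.8 kcal/mol. Across the 43 steps counted in this class, the same change of medium shifts the barrier by +1.2 kcal/mol in the median, and by +0.4 kcal/mol to +2.0 kcal/mol in eight of ten; this step is one of the counted; it lies within that span. When a further step of the class is taken up, the class's rule gives that step's barrier in the conductor-like model of acetonitrile as the one in the gas phase plus 1.2 kcal/mol, in most cases within 0.8 kcal/mol, the farthest that the span runs from its median; the margin tells how well the one medium's barrier can stand in for the other's, nothing on the continuum model's accuracy; the margin of this class is larger than half of its median shift (0.8 kcal/mol against 1.2 kcal/mol): in eight of ten counted steps the barrier shifts the same way, by +0.4 kcal/mol at one end and +2.0 kcal/mol at the other. This step's barrier by the rule is 9.2 kcal/mol plus 1.2 kcal/mol, which is 10.4 kcal/mol, and the calculation in the conductor-like model of acetonitrile has 11.0 kcal/mol; the two lie 0.6 kcal/mol apart, inside the margin; the barrier in the gas phase, left as it is, lies 1.8 kcal/mol from the value computed in the conductor-like model of acetonitrile.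

How often such an estimate holds was counted on some computed cases of the class; for further cases it may hold less often.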